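In the drawn reaction `C[C:9](=[O:1])[SiH2:5]C1CC1>>C[C:9][O:1][SiH2:5]C1CC1`, the carbonyl carbon C9 carries a methyl group, a double bond to O1 and a single bond to silicon, Si5. Si5 stands right next to the carbonyl group and carries two hydrogens and a cyclopropyl group. The cyclopropyl group is a three-membered carbon ring, attached through one of its ring carbons. The starting material is a methyl ketone in which a silicon group stands in the place of the second carbon group. In the reaction the silicon moves from carbon to oxygen: in the same step, Si5-C9 breaks, Si5-O1 forms and C9-O1 drops to a single bond. The product is a carbene: O1 now joins C9 to Si5, and C9 bears the methyl group and O1 and nothing else.

We have computed 48 reactions of this reaction's class ourselves and counted them into a card (the numbers of one class's reactions, counted together); as drawn, each of them is a 1,2-shift of silicon from carbon to oxygen in an acylsilane; these reactions all start from an acylsilane with three hydrogens or three methyl groups on silicon, or an acetylsilane with two hydrogens and a carbon group on silicon. Energies are electronic energies at ωB97M-V/def2-TZVP//B3LYP-D3(BJ)/def2-SVP in the gas phase; a barrier counts from the minimum at the reactant end of the path. With 29.3 kcal/mol as their median, eight of ten of the card's barriers fall between 27.7 kcal/mol and 30.5 kcal/mol. Estimating each member by the median of all the others gives a mean absolute error of 0.9 kcal/mol, and 85% of the members come out within two kcal/mol. For this reaction, left out of the count, the card says 29.3 kcal/mol. This reaction's barrier from the calculation itself is 26.8 kcal/mol. Held against the range that eight in ten of the card's barriers fill, this barrier lies under its lower end. The estimate is 2.5 kcal/mol too high; this miss is larger than the card's mean error, 0.9 kcal/mol. At the saddle point, for Si5-O1 eight of ten of the card's reactions have 1.81 Å to 1.89 Å, the card estimates 1.84 Å, and the calculation gives 1.83 Å; for Si5-C9 eight of ten of the card's reactions have 2.04 Å to 2.09 Å, the card estimates 2.06 Å, and the calculation gives 2.07 Å.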